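Look at the reaction as drawn: `COc1cccc([N:5]([SiH3:8])[C:7](C)=[O:4])c1>>COc1cccc(/[N:5]=[C:7](\C)[O:4][SiH3:8])c1`. The step drawn here, read from left to right, is a 1,3-shift of a silyl group from nitrogen to oxygen. Which bonds have to be made and which broken? Si8-O4 forms and Si8-N5 breaks, so one bond is made and one is lost, both at the same silicon atom. Does anything else change? Yes, the two bonds of the chain that joins N5 to O4 through C7: N5-C7 rises to a double bond, and C7-O4 drops to a single bond.

Now take the left-hand structure atom by atom. What does N5 carry? It has three single bonds: one to Si8, one to C7 and one to a carbon of the benzene ring. Si8 is the silicon of a silyl group, with three hydrogens on it and N5 as its one other partner. C7 is a carbonyl carbon, holding O4 by a double bond, N5 by a single bond, and a methyl group. O4 is bonded to C7 alone. You are looking at an amide of acetic acid, with the silyl group and an aryl ring on its nitrogen.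

And the ring? It is a six-membered benzene ring with N5 on one carbon and a methoxy group on the carbon meta to it. None of the bonds that change lies in that ring or in the methoxy group.

What is new on the right? Si8 now bears O4, and N5 is joined to C7 by the double bond and to the aryl ring. As drawn, the aryl ring and the methyl group stand on the same side of that double bond.

Geometries from B3LYP-D3(BJ)/def2-SVP; on them electronic energies in the gas phase, barriers from the reactant at its lowest located minimum. The barrier of this step: 10.9 kcal/mol at M06-2X/def2-TZVP; 10.4 kcal/mol at ωB97M-V/def2-TZVP; the move, -0.5 kcal/mol. Eight of ten of the 137 steps of its class computed alike show a move between -1.7 kcal/mol and -0.6 kcal/mol, with a median of -1.3 kcal/mol: this step lies over the upper end of that span. What to allow for on a next step of this class computed alike: 0.7 kcal/mol around the barrier at M06-2X/def2-TZVP with the class's median added, as in eight of ten or more of these steps. This step's own sum, 9.6 kcal/mol, misses its barrier at ωB97M-V/def2-TZVP by 0.8 kcal/mol: more than the allowance; without the median added the miss is 0.5 kcal/mol; this step is one of the 137 steps counted.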